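How high is the barrier of this step, and which number should I call the barrier?

Start with the groups on the reacting atoms in `O=c1o[cH:8][cH:2][c:3](-c2ccccc2)[cH:4]1.CO[C:7]#[CH:6]>>CO[C:7]1=[CH:6][C@@H:8]2OC(=O)[C@H:4]1[C:3](c1ccccc1)=[CH:2]2`. The ring oxygen sits on C8, the carbonyl carbon sits next to C4, and the phenyl group stands on C3, between C4 and C2. In the alkyne, C7 carries the methoxy group and C6 carries a hydrogen. Two bonds form, C4-C7 and C8-C6, and C3-C2 rises to a double bond, while C6-C7 drops from a triple to a double bond, and C2-C8 and C3-C4 drop to single bonds.

The step drawn here, read from left to right, is a Diels-Alder reaction of a 2-pyrone with an alkyne.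

From these structures the forecaster reasoned that the ring would have to surrender some of its stabilization. It also expected the bicyclic product to carry a penalty. Donation from the methoxy group should lower the barrier, but that donation could not remove these penalties. The reaction should still run downhill, since two sigma bonds would replace two pi bonds. The forecaster judged that the lost ring stabilization and the bicyclic penalty would keep the energy released in check.

Now a convention for every energy below: barriers are counted from the separated molecules; unless something else is named they are given in electronic energy, in the gas phase, at ωB97M-V/def2-TZVP//B3LYP-D3(BJ)/def2-SVP. The saddle point has a barrier of 21.6 kcal/mol in electronic energy above the separated molecules at ωB97M-V/def2-TZVP//B3LYP-D3(BJ)/def2-SVP in the gas phase. For that height, the blind forecast of 27.0 kcal/mol for the barrier in electronic energy above the separated molecules at ωB97M-V/def2-TZVP//B3LYP-D3(BJ)/def2-SVP in the gas phase came out 5.4 kcal/mol too high.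

That is one number for one saddle point, and others stand beside it. Next along the line comes a barrier of 22.3 kcal/mol in electronic energy with zero-point energy above the separated molecules at ωB97M-V/def2-TZVP//B3LYP-D3(BJ)/def2-SVP in the gas phase. Thermal corrections bring a barrier of 21.8 kcal/mol in enthalpy above the separated molecules at ωB97M-V/def2-TZVP//B3LYP-D3(BJ)/def2-SVP in the gas phase.

The free energy of activation is the difference in free energy between the saddle point and the starting molecules, the quantity that enters the rate of a step. Its first version is a barrier of 34.9 kcal/mol in free energy (harmonic, 1 atm) above the separated molecules at ωB97M-V/def2-TZVP//B3LYP-D3(BJ)/def2-SVP in the gas phase. Treating the low modes differently gives a barrier of 35.6 kcal/mol in free energy (low modes after Grimme, 1 atm) above the separated molecules at ωB97M-V/def2-TZVP//B3LYP-D3(BJ)/def2-SVP in the gas phase. A change of standard state brings a barrier of 33.0 kcal/mol in free energy (harmonic, 1 M) above the separated molecules at ωB97M-V/def2-TZVP//B3LYP-D3(BJ)/def2-SVP in the gas phase. The same change, with the low modes treated as before, brings a barrier of 33.7 kcal/mol in free energy (low modes after Grimme, 1 M) above the separated molecules at ωB97M-V/def2-TZVP//B3LYP-D3(BJ)/def2-SVP in the gas phase.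

The other starting point is the complex that the two molecules form. Counted this way, the saddle point has a barrier of 28.1 kcal/mol in electronic energy above the complex of the two partners at ωB97M-V/def2-TZVP//B3LYP-D3(BJ)/def2-SVP in the gas phase. Beside it stands a barrier of 29.3 kcal/mol in free energy (low modes after Grimme, 1 atm) above the complex of the two partners at ωB97M-V/def2-TZVP//B3LYP-D3(BJ)/def2-SVP in the gas phase. The gap between the two zeros has its own figure. Counted from the complex of the two partners the barrier in electronic energy at B3LYP-D3(BJ)/def2-SVP in the gas phase is 8.8 kcal/mol higher than counted from the separated molecules. Keep basis-set superposition in mind: with a double-zeta basis, partners that sit close use each other's basis functions, so the complex and the saddle point both come out a few kcal/mol too low relative to the separated molecules.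

Where does the step lead? The path spans a reaction energy of -43.9 kcal/mol in electronic energy between the minima at the two ends of the path at ωB97M-V/def2-TZVP//B3LYP-D3(BJ)/def2-SVP in the gas phase. The geometry method gives a reaction energy of -39.8 kcal/mol in electronic energy between the minima at the two ends of the path at B3LYP-D3(BJ)/def2-SVP in the gas phase. The two sides show a reaction energy of -50.6 kcal/mol in electronic energy between the separate, relaxed molecules of the two sides at ωB97M-V/def2-TZVP//B3LYP-D3(BJ)/def2-SVP in the gas phase. The blind forecast of -23.0 kcal/mol for the reaction energy in electronic energy between the separate, relaxed molecules of the two sides at ωB97M-V/def2-TZVP//B3LYP-D3(BJ)/def2-SVP in the gas phase came out 27.6 kcal/mol too high.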